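`C#C[C@@H:2](C#N)[NH2:5]`

Two bonds to deal with. C2-H2 breaks. N5-H2 forms. That is the whole list.

I start from `C#C[C@@H:2](C#N)[NH2:5]`. C2 is the central carbon. It carries H2, the amino nitrogen N5, an ethynyl group and a cyano group. N5 is bonded directly to C2, so H2 only has to pass from one atom to its neighbour.

I write down the product: `C#C[C-:2](C#N)[NH3+:5]`. As drawn, C2 now has a formal negative charge and N5 a formal positive one. The ethynyl and cyano groups are drawn as they were. The molecule is neutral overall, with the two charges on adjacent atoms.

Now the energies. I fix the convention once: unless something else is named, an energy here is an electronic energy at B3LYP-D3(BJ)/def2-SVP in the gas phase, and a barrier is counted from the minimum at the reactant end of the path. The saddle point and the minima on both sides were optimised at that level. Every other level is a single point on those geometries.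

My questions are these. How high is the barrier for this hydrogen shift? How far does the number differ from level to level? What does the dispersion term contribute?

I take the barriers as one set: on the geometries optimised at B3LYP-D3(BJ)/def2-SVP, the saddle point's and those of the minima on both sides, the barrier in electronic energy above the minimum at the reactant end of the path in the gas phase comes to 60.1 kcal/mol at B3LYP-D3(BJ)/def2-SVP, 59.9 kcal/mol at B3LYP/def2-SVP and 63.9 kcal/mol at ωB97M-V/def2-TZVP.

Next the reaction energies, in the same order of levels. At the geometry's own level, the step comes with a reaction energy of 29.6 kcal/mol in electronic energy between the minima at the two ends of the path at B3LYP-D3(BJ)/def2-SVP in the gas phase. With the dispersion term left out, I get a reaction energy of 29.7 kcal/mol in electronic energy between the minima at the two ends of the path at B3LYP/def2-SVP//B3LYP-D3(BJ)/def2-SVP in the gas phase. The third level yields a reaction energy of 33.9 kcal/mol in electronic energy between the minima at the two ends of the path at ωB97M-V/def2-TZVP//B3LYP-D3(BJ)/def2-SVP in the gas phase.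

Now the shifts in the barrier. On the dispersion term, at B3LYP-D3(BJ)/def2-SVP, in electronic energy, the D3(BJ) dispersion term moves the barrier, counted from the minimum at the reactant end of the path, by 0.2 kcal/mol, which counts as about the same. As for the third level, in electronic energy in the gas phase, the change from B3LYP-D3(BJ)/def2-SVP to ωB97M-V/def2-TZVP//B3LYP-D3(BJ)/def2-SVP raises the barrier, counted from the minimum at the reactant end of the path, by 3.9 kcal/mol.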